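Which groups sit at the reacting atoms of `C=C/[CH:2]=[N+:3](/C)[O-:5].CCO[C:4](C)=[CH2:9]>>C=C[C@H:2]1[N:3](C)[O:5][C@:4](C)(OCC)[CH2:9]1`? On the nitrone side, C2 carries a vinyl group and one hydrogen and is double-bonded to N3. N3 bears a methyl group and O5; it has the formal positive charge and O5 the formal negative one. On the alkene side, C4 carries a methyl group and an ethoxy group and is double-bonded to C9, a bare methylene end.

What kind of step joins these two molecules? As drawn, from left to right, this step is a 1,3-dipolar cycloaddition of a nitrone to an alkene.

Which bonds change? C2-C9 and O5-C4 are the two new bonds. C2-N3 drops to a single bond, and C9-C4 drops to a single bond. The product holds a ring of five atoms, made up of C2, N3, O5, C4 and C9.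

What would one expect of the energies from these structures? The forecaster reasoned that the ethoxy oxygen would donate into the double bond. It reasoned that the vinyl group would lower the empty orbital of the dipole and help its interaction with the high-lying filled orbital of the alkene. The forecaster expected a barrier well below that of an unactivated pair, with dispersion between the two fragments helping somewhat. The forecaster reasoned that turning one carbon-carbon pi bond and the pi system of the nitrone into two sigma bonds should be strongly downhill. It thought that the carbon with two oxygens would add a little. It expected the loss of the vinyl conjugation to reduce the energy released slightly.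

How high is the climb? Unless the sentence names something else, read every energy as electronic energy at ωB97M-V/def2-TZVP on geometries from B3LYP-D3(BJ)/def2-SVP in the gas phase and every barrier as measured from the separated molecules. The calculation finds for the exo transition state a barrier that comes to 16.1 kcal/mol above the separated molecules, in electronic energy at ωB97M-V/def2-TZVP//B3LYP-D3(BJ)/def2-SVP in the gas phase. Endo and exo go by the alkene's methyl group here, and not by its ether group. The blind forecast of 13.5 kcal/mol for the barrier in electronic energy above the separated molecules at ωB97M-V/def2-TZVP//B3LYP-D3(BJ)/def2-SVP in the gas phase turned out 2.6 kcal/mol too low.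

What do other levels make of the same saddle point? Level after level on the same structures (the saddle point and the minima on both sides, from B3LYP-D3(BJ)/def2-SVP), the barrier in electronic energy above the separated molecules in the gas phase reads 11.2 kcal/mol at B3LYP-D3(BJ)/def2-SVP, 17.6 kcal/mol at B3LYP-D3(BJ)/def2-TZVP, 17.9 kcal/mol at M06-2X/def2-TZVP and 16.1 kcal/mol at ωB97M-V/def2-TZVP. One comparison keeps the functional of the geometry: set against B3LYP-D3(BJ)/def2-SVP, B3LYP-D3(BJ)/def2-TZVP//B3LYP-D3(BJ)/def2-SVP raises the barrier, counted from the separated molecules, by 6.4 kcal/mol; both barriers are in electronic energy in the gas phase. Another brings in a different functional: set against B3LYP-D3(BJ)/def2-SVP, M06-2X/def2-TZVP//B3LYP-D3(BJ)/def2-SVP raises the barrier, counted from the separated molecules, by 6.7 kcal/mol; both barriers are in electronic energy in the gas phase.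

What does a continuum around the molecules do to the barrier? For one medium, the barrier, counted from the separated molecules, rises by 4.0 kcal/mol on the way from the gas phase into a conductor-like polarizable continuum model of acetonitrile, at B3LYP-D3(BJ)/def2-SVP, in electronic energy, and the barrier, counted from the separated molecules, rises by 3.9 kcal/mol on the way from the gas phase into the SMD (solvation model based on density) continuum model of acetonitrile, at B3LYP-D3(BJ)/def2-SVP, in electronic energy. For the other, the barrier, counted from the separated molecules, rises by 2.1 kcal/mol on the way from the gas phase into a conductor-like polarizable continuum model of toluene, at B3LYP-D3(BJ)/def2-SVP, in electronic energy, and the barrier, counted from the separated molecules, rises by 2.6 kcal/mol on the way from the gas phase into the SMD (solvation model based on density) continuum model of toluene, at B3LYP-D3(BJ)/def2-SVP, in electronic energy.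

Where does the step lead? The path closes with a -27.1 kcal/mol reaction energy between the minima at the two ends of the path, in electronic energy at ωB97M-V/def2-TZVP//B3LYP-D3(BJ)/def2-SVP in the gas phase. The geometry's own level gives a -17.3 kcal/mol reaction energy between the minima at the two ends of the path, in electronic energy at B3LYP-D3(BJ)/def2-SVP in the gas phase. The step also carries a -33.3 kcal/mol reaction energy between the separate, relaxed molecules of the two sides, in electronic energy at ωB97M-V/def2-TZVP//B3LYP-D3(BJ)/def2-SVP in the gas phase. The blind forecast of -27.0 kcal/mol for the reaction energy in electronic energy between the separate, relaxed molecules of the two sides at ωB97M-V/def2-TZVP//B3LYP-D3(BJ)/def2-SVP in the gas phase turned out 6.3 kcal/mol too high.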